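`COC(=O)Cc1cccc[n:2]1.[CH2:5]1[O:8][O:6]1`

Start with what is on the page. N2, the pyridine nitrogen, has no group of its own, while the ring carbon beside it carries a methylene that leads to a methyl ester. The other partner is a three-membered ring of C5, O6 and O8, and C5 bears two hydrogens and nothing else. The reaction as drawn is `COC(=O)Cc1cccc[n:2]1.[CH2:5]1[O:8][O:6]1>>COC(=O)Cc1cccc[n+:2]1[O-:8].[CH2:5]=[O:6]`. The step drawn here, read from left to right, is an oxidation of a pyridine at nitrogen to its N-oxide by a dioxirane. On the right-hand side O8 sits on N2, with a positive charge drawn on the nitrogen and a negative one on the oxygen. So N2-O8 forms, O8-O6 breaks, O8-C5 breaks, and O6-C5 rises to a double bond.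

From the structures one would expect the lone pair on N2 to attack O8 along the line of the oxygen-oxygen bond. The forecaster pictured the electrons of that bond ending up on O6. It reasoned that N2-O8 should form and O8-O6 give way first. The forecaster thought C5 could release O8 only once O6 carried the freed pair. It argued that O8-C5 would linger and break in a second stage after the transition state. The forecaster concluded that the path should have one barrier but two stages. A strongly exothermic step with an easily broken bond should reach an early transition state. The forecaster judged that the weak oxygen-oxygen bond should make the transfer easy, and that the ester arm would nudge the barrier slightly upward.

Now to the calculation. What follows is electronic energy at B3LYP-D3(BJ)/def2-SVP in the gas phase, with each barrier counted from the complex of the two partners, wherever nothing else is named. Bond orders are Wiberg bond orders in the IAO basis and charges are IAO charges. The atom to watch is O8, which sits in all three bonds drawn as forming or breaking. At 38% of the stretch of the path in which the bonds change, the electronic energy at B3LYP-D3(BJ)/def2-SVP in the gas phase is 12.9 kcal/mol above the complex of the two partners, with N2-O8 at 1.81 Å (bond order 0.49), O8-O6 at 1.93 Å (0.46), O8-C5 at 1.44 Å (0.85). The calculation gives a barrier of 23.5 kcal/mol at ωB97M-V/def2-TZVP//B3LYP-D3(BJ)/def2-SVP in the gas phase, in electronic energy, above the complex of the two partners. Beside it stands a barrier of 12.9 kcal/mol at B3LYP-D3(BJ)/def2-SVP in the gas phase, in electronic energy, above the complex of the two partners. The blind forecast of 12.0 kcal/mol for the barrier in electronic energy above the complex of the two partners at B3LYP-D3(BJ)/def2-SVP in the gas phase turned out 0.9 kcal/mol too low, which counts as a hit.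

Where does the transition state lie? The transition state is reached at 38% of the stretch of the path in which the bonds change. The blind forecast that the transition state would be early holds: the three forming and breaking bonds have made 34% of their change in bond order at the transition state, on average: by that measure (under 40% early, over 60% late) it is early; where it lies on the way, in per cent of the stretch, is another measure.

Do the bonds change together or one after the other? Along the path O8-C5 lags behind O8-O6. O8-O6 reaches half of its change at 36% of the stretch of the path in which the bonds change. O8-C5 reaches half of its change at 62% of that stretch. The blind forecast that N2-O8 would change before O8-C5 along the path has the numbers leaning in its favour: the bond orders at the transition state put N2-O8 ahead, though the lead is not wide enough on every measure for a firm call. As for the shape of the path, the forecast that the path would run in two stages does not hold: the path has a single stage.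

The bond to look at next is O8-C5. At 74% of the stretch of the path in which the bonds change, the electronic energy at B3LYP-D3(BJ)/def2-SVP in the gas phase is 18.1 kcal/mol below the complex of the two partners, with N2-O8 at 1.34 Å (bond order 1.13), O8-O6 at 2.34 Å (0.10), O8-C5 at 1.81 Å (0.32). From the point at 74% of that stretch the energy has 18.6 kcal/mol yet to fall to the minimum at the product end of the path. The whole step comes to a reaction energy of -36.7 kcal/mol at B3LYP-D3(BJ)/def2-SVP in the gas phase, in electronic energy, between the minima at the two ends of the path. B3LYP-D3(BJ)/def2-SVP puts this step's reaction energy too low: on the same geometries ωB97M-V/def2-TZVP gives -29.5 kcal/mol.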